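Question: for the loss of dihydrogen from `CCOCCOC`, where does the transition state lie on the path, in what order do the bonds change, and what does the climb cost?

The labelled reaction is `CCOC[CH2:9][O:3][CH3:4]>>CCOC[CH:9]=[O+:3][CH2-:4].[H][H]`. The reacting atoms surround one ether oxygen, O3. On one side of O3 stands C4, a methyl carbon that carries hydrogens only, H4 among them. On the other side stands C9, a methylene carbon that carries H9 and is joined to a further methylene group, which bears the ethoxy group. C4-H4 breaks, C9-H9 breaks, and H9-H4 forms, so the two hydrogens depart as `[H][H]`. The remaining product `[CH2-:4][O+:3]=[CH:9]COCC` is drawn with a double bond from C9 to O3, a positive formal charge on O3 and a negative formal charge on C4.

What would one expect from these structures alone? The forecaster reasoned that a product with separated charges and nothing to spread them should lie high in energy. It reasoned that the transition state should therefore be late. The forecaster pictured the two hydrogens leaving in opposite senses, with H9 expected to go as a hydride and H4 expected to go as a proton. It thought that the oxygen and the neighbouring carbon group would support a positive centre growing at C9, and it thought that C4 would have only the oxygen to take up negative charge. The forecaster judged that a bond to hydrogen at a methyl carbon should be the harder one to break. C9-H9 was expected to change before C4-H4, and the path was expected to run in two stages through a single saddle point. The forecaster argued that the barrier should be very large, since it expected no good way of leaving for either hydrogen and a costly product.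

Now the path itself, from the reactant end. Two conventions come before any value. For the energies, the level is B3LYP-D3(BJ)/def2-SVP in the gas phase and the energies are given in electronic energy, unless something else is named; a barrier is counted from the minimum at the reactant end of the path. For the bonds, bond orders are Wiberg bond orders in the IAO basis and charges are IAO charges.

The place to look at the start of the stretch is the pair H4 and H9, each still attached to its carbon: at 2% of the stretch of the path in which the bonds change the electronic energy at B3LYP-D3(BJ)/def2-SVP in the gas phase is 28.3 kcal/mol above the minimum at the reactant end of the path, with H9-H4 at 1.53 Å (bond order 0.05), C4-H4 at 1.25 Å (0.89), C9-H9 at 1.26 Å (0.87).

Which of the two bonds to hydrogen gives way, and when? C9-H9 is half changed at 35% of the stretch of the path in which the bonds change, and C4-H4 is half changed at 35% of that stretch. For the new bond between the hydrogens, H9-H4 is half changed at 37% of that stretch. Concerning the sequence, the blind forecast that C9-H9 would change before C4-H4 along the path does not hold: along the path C9-H9 and C4-H4 change together. The forecast that the path would run in two stages does not hold: along the path the bonds change in one stage.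

Where on this stretch is the top? According to the calculation, the transition state comes at 65% of the stretch of the path in which the bonds change. On the matter of position, the blind forecast that the transition state would be late holds: judged by how far the bond changes have come, the transition state is late.

How high is that top? The path passes over an 81.4 kcal/mol barrier in electronic energy above the minimum at the reactant end of the path at B3LYP-D3(BJ)/def2-SVP in the gas phase. A single-point energy on the same geometries yields an 89.7 kcal/mol barrier in electronic energy above the minimum at the reactant end of the path at ωB97M-V/def2-TZVP//B3LYP-D3(BJ)/def2-SVP in the gas phase. As to the height, the blind forecast of 95.0 kcal/mol for the barrier in electronic energy above the minimum at the reactant end of the path at B3LYP-D3(BJ)/def2-SVP in the gas phase was 13.6 kcal/mol too high.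

What remains is the product end of the stretch, where the thing to look at is the hydrogen pair and its distance to the two carbons: at 95% of the stretch of the path in which the bonds change the electronic energy at B3LYP-D3(BJ)/def2-SVP in the gas phase is 80.6 kcal/mol above the minimum at the reactant end of the path, with H9-H4 at 0.80 Å (bond order 0.91), C4-H4 at 2.26 Å (0.07), C9-H9 at 2.24 Å (0.07).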